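Notes on `C[c:2]1[n:10][n:6][cH:3][n:4][n:11]1.CN(C)[CH:8]=[CH2:9]>>CN(C)[C@@H:8]1[C@H:3]2[N:6]=[N:10][C@:2](C)([N:11]=[N:4]2)[CH2:9]1`: the bonds to make are C2-C9 and C3-C8, and no bond breaks outright. As drawn, from left to right, this step is a Diels-Alder reaction of an azine with an alkene. On the left, `C[c:2]1[n:10][n:6][cH:3][n:4][n:11]1` is a six-membered ring of four nitrogens and two carbons, with the nitrogens in two adjacent pairs. Going round it, the atoms are C2, N10, N6, C3, N4 and N11. C2 carries the methyl group and C3 carries a hydrogen. The partner, `[CH2:9]=[CH:8]N(C)C`, is an alkene: C8 bears the dimethylamino group and a hydrogen, and C9 is the methylene end. C9-C8 drops to a single bond. In the azine ring, C2-N10, C2-N11, N6-C3 and N4-C3 each drop to a single bond, while N10-N6 and N11-N4 each rise to a double bond. On the right, `CN(C)[C@H:8]1[CH2:9][C@:2]2(C)[N:10]=[N:6][C@H:3]1[N:4]=[N:11]2` is a single bridged bicycle with C2 and C3 as bridgeheads, joined by three bridges of two atoms each: N10-N6, N11-N4 and C9-C8. C2 now has the methyl group, N10, N11 and C9 as neighbours; C3 has a hydrogen, N4, N6 and C8. The drawing fixes the configuration at C2, C3 and C8. All energies are electronic energies in the gas phase; one set of geometries, optimised at B3LYP-D3(BJ)/def2-SVP, serves both levels; each reaction energy is taken between the separate, relaxed molecules of the two sides. This step's reaction energy reads -16.5 kcal/mol at B3LYP-D3(BJ)/def2-SVP and -11.3 kcal/mol at B3LYP-D3(BJ)/def2-TZVP; the shift is +5.2 kcal/mol. Within the class, over 586 counted steps, shifts run from +5.1 kcal/mol to +7.5 kcal/mol in eight cases of ten, with a median of +6.0 kcal/mol; this step is among those counted and lies inside that span. With a further step of this class in hand, its reaction energy at B3LYP-D3(BJ)/def2-SVP plus 6.0 kcal/mol stands for the one at B3LYP-D3(BJ)/def2-TZVP, usually to within 1.5 kcal/mol, as far as that span reaches from the median; what the margin covers is the shift's spread among the counted steps, not the error of either level. For this step the rule yields -16.5 kcal/mol plus 6.0 kcal/mol, that is -10.5 kcal/mol, where B3LYP-D3(BJ)/def2-TZVP gives -11.3 kcal/mol; the two values lie 0.8 kcal/mol apart, inside the margin.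

How often such an estimate holds was counted on some computed cases of the class; for further cases it may hold less often.

With the geometries unchanged, a better level, ωB97M-V/def2-TZVP, gives this step a reaction energy of -19.8 kcal/mol.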